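We put the step on the board, `[Rh+2:3]<-1<-2<-3<-4([O:1]C(C)=[O:4])(<-[n:2]5c(-c6[cH:5]c7cc[nH]c7cc6)cc(C(O)=O)cc5)<-[c]5(C)[c]4(C)[c]3([c-]2(C)[c]15C)C>>[Rh+2:3]<-1<-2<-3<-4<-5(<-[c]6([c]4([c]1(C)[c]3(C)[c-]26C)C)C)([c:5]1c2c([nH]cc2)ccc1-c1[n:2]5ccc(c1)C(=O)O)<-[O:1]=C(C)[OH:4]`, and by the drawing, Rh3-C5 and H5-O4 form, and C5-H5 breaks. The step is a carbon-hydrogen cleavage at rhodium in which a bound carboxylate takes the hydrogen. At the start Rh3 bears pentamethylcyclopentadienyl and acetate, and the pyridine nitrogen N2 sits on the metal too, with the acetate held through O1 alone. At the start C5 touches Rh3, a contact that is not drawn. The neural network potential OrbMol v2 produced the coordinates and energies. The complex is a cation with one charge, computed without a counterion.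

The forecaster had the drawing, the type of step and a note on the start, and no number. It read the metal as a cationic, electron-rich but still Lewis-acidic rhodium centre, and it took the contact of C5 with Rh3 to mean that the costly work of opening the acetate and pre-organising the arene was already paid for, leaving a short six-membered proton shuttle from C5 to O4 and a modest barrier. It weighed the favourable five-membered metallacycle against the crowded bay beside the fused pyrrole ring, where twisting towards planarity pushed that ring against the methyl groups. It gave the carboxylic acid on the pyridine a small helping role, through a poorer donor nitrogen and a more electrophilic metal. For the product it saw a metal-carboxylate bond traded for a metal-aryl bond, and it judged that the new oxygen-hydrogen bond and the chelate roughly offset the lost charge attraction, leaving a mildly downhill step. At the saddle point it placed the new metal-carbon bond near its final length and the proton in mid-transfer, still nearer carbon.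

Now we open the calculation. OrbMol v2 imitates ωB97M-V/def2-TZVPD; a small network taught at this level on like steps corrected the electronic energies. We take the energies first. The measure is gas-phase electronic energy, from the starting minimum. We find a saddle point 7.6 kcal/mol above the start. The barrier comes from a single initial conformer. The guess for the barrier, 9.0 kcal/mol, came out 1.4 kcal/mol too high. The barrier starts from the form with one free carboxylate arm, not from the chelate, and electronic energies contain no zero-point energy, while a hydrogen moves in this step. Counted from the start, the final form is 6.8 kcal/mol lower, and we write 14.4 kcal/mol for the reverse step beside it. The guess for the end minus the start, -4.0 kcal/mol, lay 2.8 kcal/mol too high.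

We turn to the lengths. Rh3-C5 comes to 2.20 Å at the saddle, against 2.59 Å in the reactant form and 2.04 Å in the product form. On Rh3-C5 at the transition state the forecaster gave 2.19 Å, which is 0.01 Å too short. C5-H5 runs from 1.10 Å in the reactant form to 1.36 Å at the transition state. The guess for C5-H5 in the transition structure, 1.33 Å, was 0.03 Å too short. H5-O4 runs from 1.29 Å at the transition state to 0.98 Å in the product form, and the angle C5-H5-O4 is 168° at the transition state. By these lengths the proton lies nearer oxygen at the saddle, so the guess that it would still be nearer carbon did not hold. Rh3-O1 comes to 2.10 Å at the saddle point, against 2.04 Å in the reactant form and 2.17 Å in the product form. At the transition state the angle O1-Rh3-C5 comes to 100°, and the angle N2-Rh3-C5 moves from 77° in the transition structure to 78° in the product form. We stop the board here. The other steps of the cycle were not computed.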